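`CN(C)C(=O)[c:2]1cc[c:6]([O:8][CH2:10][CH:11]=[CH2:4])[cH:5][cH:9]1`

Notes to self on this step. The ring carries the dimethylamide group on C2 and the ether oxygen O8 on C6, straight across the ring from each other. C5 sits next to C6 and bears only a hydrogen, and C9 lies between C5 and C2. On O8 hangs an allyl chain: the methylene C10, then C11, then the terminal C4. The step as drawn: `CN(C)C(=O)[c:2]1cc[c:6]([O:8][CH2:10][CH:11]=[CH2:4])[cH:5][cH:9]1>>CN(C)C(=O)[C:2]1=[CH:9][C@@H:5]([CH2:4][CH:11]=[CH2:10])[C:6](=[O:8])C=C1`.

The step drawn here, read from left to right, is a Claisen-type [3,3]-sigmatropic rearrangement of an allyl vinyl or allyl aryl ether, sulfide or amine.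

Reading the two sides against each other, C5-C4 forms and O8-C10 breaks. C6-O8 rises to a double bond, C10-C11 rises to a double bond and C11-C4 drops to a single bond. In the ring, C9-C2 rises to a double bond. C5 becomes a saturated carbon holding a hydrogen and the allyl chain, and C6 becomes a ketone carbon. At the saddle point six of the labelled atoms form a ring, in the boat form.

The forecaster reasoned that a boat should lie above a chair because its two ends eclipse. It reasoned that the dimethylamide group would pull a little electron density from C5 and raise the barrier slightly. The forecaster judged that breaking up the aromatic ring would be the main cost at the saddle point and in the product. The forecaster concluded that the product should lie above the reactant, since the lost ring stabilisation would return only in a later tautomerization.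

Now the energies, under one convention: the level is ωB97M-V/def2-TZVP//B3LYP-D3(BJ)/def2-SVP in the gas phase, the energies are given in electronic energy and a barrier is counted from the reactant at its lowest located minimum, unless something else is named. The calculation gives a 44.7 kcal/mol barrier at ωB97M-V/def2-TZVP//B3LYP-D3(BJ)/def2-SVP in the gas phase, in electronic energy, above the reactant at its lowest located minimum. On the height of this saddle point, the blind forecast of 34.0 kcal/mol for the barrier in electronic energy above the reactant at its lowest located minimum at ωB97M-V/def2-TZVP//B3LYP-D3(BJ)/def2-SVP in the gas phase lies 10.7 kcal/mol under the calculated value.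

Zero-point energy is the vibrational energy a molecule keeps even in its lowest vibrational state. Including it brings a 42.8 kcal/mol barrier at ωB97M-V/def2-TZVP//B3LYP-D3(BJ)/def2-SVP in the gas phase, in electronic energy with zero-point energy, above the reactant at its lowest located minimum. Enthalpy brings a 42.6 kcal/mol barrier at ωB97M-V/def2-TZVP//B3LYP-D3(BJ)/def2-SVP in the gas phase, in enthalpy, above the reactant at its lowest located minimum. Free energy comes next, with a 43.5 kcal/mol barrier at ωB97M-V/def2-TZVP//B3LYP-D3(BJ)/def2-SVP in the gas phase, in free energy (harmonic, 1 atm), above the reactant at its lowest located minimum. With the low modes treated apart, the step has a 43.2 kcal/mol barrier at ωB97M-V/def2-TZVP//B3LYP-D3(BJ)/def2-SVP in the gas phase, in free energy (low modes after Grimme, 1 atm), above the reactant at its lowest located minimum. The standard state is the remaining switch, and it yields a 43.2 kcal/mol barrier at ωB97M-V/def2-TZVP//B3LYP-D3(BJ)/def2-SVP in the gas phase, in free energy (low modes after Grimme, 1 M), above the reactant at its lowest located minimum.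

Same geometries, other levels: with the saddle point and the minima on both sides kept as optimised at B3LYP-D3(BJ)/def2-SVP, the barrier in electronic energy above the reactant at its lowest located minimum in the gas phase comes to 37.8 kcal/mol at B3LYP-D3(BJ)/def2-SVP, 36.3 kcal/mol at B3LYP-D3(BJ)/6-31G(d), 44.7 kcal/mol at M06-2X/6-311+G(d,p), 41.8 kcal/mol at PBE0-D3(BJ)/def2-SVP and 44.7 kcal/mol at ωB97M-V/def2-TZVP.

A continuum solvent model closes the survey of the barrier: the barrier, counted from the reactant at its lowest located minimum, falls by 1.7 kcal/mol on the way from the gas phase into a conductor-like polarizable continuum model of acetonitrile, at B3LYP-D3(BJ)/def2-SVP, in electronic energy.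

The step closes with an 11.1 kcal/mol reaction energy at ωB97M-V/def2-TZVP//B3LYP-D3(BJ)/def2-SVP in the gas phase, in electronic energy, between the minima at the two ends of the path. The blind forecast of 11.0 kcal/mol for the reaction energy in electronic energy between the reactant and the product, each at its lowest located minimum at ωB97M-V/def2-TZVP//B3LYP-D3(BJ)/def2-SVP in the gas phase lies 1.8 kcal/mol over the calculated value and counts as a hit.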